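Student: Can you walk me through this step, `CC(=O)C(C)(C)[C:5]#[CH:7].C[S:4][OH:6]>>CC(=O)C(C)(C)[C:5](=[CH2:7])[S@@:4](C)=[O:6]`, and tell me what it really takes?

Tutor: How high is the climb when one hydrogen and one sulfur have to reach the same triple bond? Let us start from the drawing. As drawn, from left to right, this step is a syn addition of a sulfenic acid to an alkyne over five centres, giving the vinyl sulfoxide. Partner A is `[CH:7]#[C:5]C(C)(C)C(C)=O`, which bears C5 and C7, and partner B is `C[S:4][OH:6]`, which bears H6, S4 and O6.

In partner A, C5 and C7 are the two carbons of the triple bond. C7 carries a hydrogen at the end of the chain, and C5 is joined to a carbon bearing two methyl groups and an acetyl group. In partner B, S4 bears a methyl group and O6, and O6 bears H6. Compare the two sides of the arrow. Two bonds have to form, C7-H6 and C5-S4, and one has to break, O6-H6. The product carries a double bond between C5 and C7, and S4-O6 goes from a single to a double bond.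

Three questions are open now. Does all this happen in one go, or does the path pause on the way? How far apart are the atoms at the top? Which partner gives electrons?

Along the path the bonds change in one stage. At the saddle point the optimised structure has lengths of 1.47 Å for C7-H6 and 2.38 Å for C5-S4 and 1.14 Å for O6-H6 at the transition state. For comparison, the reactant end has O6-H6 measuring 0.97 Å at the reactant end of the path, and the product end has C7-H6 measuring 1.10 Å at the product end of the path and C5-S4 measuring 1.85 Å.

To judge progress we need a yardstick: the bond orders are of Wiberg's kind, in the IAO basis and the charges are IAO charges, at B3LYP-D3(BJ)/def2-SVP. How far has each bond come? Bond by bond, C7-H6 stands at 36% of its change in bond order at the transition state, O6-H6 stands at 37% of its change in bond order and C5-S4 stands at 46% of its change in bond order. The three forming and breaking bonds have made 40% of their change in bond order on average, and the saddle point is early.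

Now look at the hydrogen on its way from oxygen to carbon. Along the path O6-H6 and C7-H6 change together, and O6-H6 and C7-H6 are about equally far along at the transition state.

Next, the electrons. Partner B has given up 0.18 e of charge at the transition state, and partner A has taken up 0.18 e of charge at the transition state. On the orbital side, the gap from the HOMO of partner B to the LUMO of partner A at B3LYP-D3(BJ)/def2-SVP, 5.4 eV, is smaller than the gap from the HOMO of partner A to the LUMO of partner B at B3LYP-D3(BJ)/def2-SVP, 6.7 eV.

We can turn to the energy now. The setting, unless another is named: electronic energy, ωB97M-V/def2-TZVP//B3LYP-D3(BJ)/def2-SVP, the gas phase, with a barrier measured from the separated molecules. The calculation gives a barrier that comes to 11.4 kcal/mol above the separated molecules, in electronic energy at ωB97M-V/def2-TZVP//B3LYP-D3(BJ)/def2-SVP in the gas phase.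

What does it cost to bend each partner into shape, and what comes back once they interact? The 21.9 kcal/mol of electronic energy to distort partner A, the 16.5 kcal/mol of electronic energy to distort partner B and the electronic interaction energy of -33.6 kcal/mol between them add up to the barrier of 4.8 kcal/mol in electronic energy above the separated molecules at B3LYP-D3(BJ)/def2-SVP in the gas phase.

Where does the step end? The calculation places its end at a reaction energy of -31.1 kcal/mol between the separate, relaxed molecules of the two sides, in electronic energy at ωB97M-V/def2-TZVP//B3LYP-D3(BJ)/def2-SVP in the gas phase.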